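Here is the reaction as drawn: `[CH2:6]=[S+:4][O-:9].C[C:1]#[CH:7]>>C[C:1]1=[CH:7][O:9][S:4][CH2:6]1`. Which bonds have to be made? Two of them: C6-C1 and O9-C7, each joining one partner to the other. And which have to be broken? No bond breaks as drawn. C6-S4 drops to a single bond, and C1-C7 drops to a double bond. S4-O9 stands as a single line on both sides of the arrow.

Now read the partners, and take your time over them. On the left you have `[CH2:6]=[S+:4][O-:9]`, a chain of three atoms. C6 is the methylene end, joined by a double bond to S4. S4 carries the formal positive charge and is joined by a single bond to O9, which carries the formal negative charge. The other partner, `[CH:7]#[C:1]C`, is an alkyne, with a triple bond between C1 and C7, the methyl group on C1 and a hydrogen on C7.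

What can you do with those atoms? The chain has two ends, C6 and O9, and the alkyne offers two carbons. The arrow pairs them across: C6 meets C1, the carbon with the methyl group, and O9 meets C7, the carbon with the hydrogen. Walk round `C[C:1]1=[CH:7][O:9][S:4][CH2:6]1` and you read C1, C7, O9, S4, C6 and back to C1, a five-membered ring. The methyl group is still on C1, and the double bond between C1 and C7 lies inside the ring. Both formal charges are gone from the drawing.

Do you need an intermediate here? The reaction as drawn is one step: C6-C1 and O9-C7 form in the same step. At the saddle point the reacting atoms form a ring of five atoms: C6, S4, O9, C7 and C1. How high is that saddle point?

Each number in a solvent rests on single points at the gas-phase geometries, in electronic energy at B3LYP-D3(BJ)/def2-SVP, and is set against the gas phase; the barrier is counted from the complex of the two partners; up to 0.5 kcal/mol counts as about the same. For this step the calculation finds a barrier of 21.0 kcal/mol in the gas phase. For acetonitrile, the conductor-like model raises the barrier by 0.6 kcal/mol; SMD lowers it by 0.5 kcal/mol: the second counts as about the same as in the gas phase. For toluene, the conductor-like model raises the barrier by 0.3 kcal/mol; SMD lowers it by 0.7 kcal/mol: the first counts as about the same as in the gas phase. Acetonitrile and toluene leave the barrier about where the other does, 0.3 kcal/mol apart, both in the conductor-like model. Charges are IAO charges. The labelled atoms are C6, S4 and O9 of the three-atom chain and C1 and C7 of the alkyne: at them C6-C1 and O9-C7 form, C6-S4 drops to a single bond, C1-C7 drops to a double bond, and S4-O9 stands as a single line as drawn. At the transition state the labelled atoms bear 0.49 e less charge, signs aside, than at the reactant end of the path. In every 100 steps computed alike whose labelled atoms bear over 0.10 e less charge, signs aside, at the transition state, acetonitrile in the conductor-like model lowers the barrier in 31, raises it in 34 and leaves it about the same in 35: this step belongs to the 34 with the higher barrier; in SMD acetonitrile leaves this step's barrier about the same. B3LYP-D3(BJ)/def2-SVP puts this step's gas-phase barrier too low: on the same geometries ωB97M-V/def2-TZVP gives 28.1 kcal/mol.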